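What sits on the reacting atoms? The reaction as drawn is `CO[c:9]1o[cH:2][cH:1][cH:4]1.Clc1ccccc1[CH:3]=[O:7]>>CO[C@:9]12O[C@H:2]([CH:1]=[CH:4]1)[C@H:3](c1ccccc1Cl)[O:7]2`. C9 carries a methoxy group and the ring oxygen of the five-membered ring, while C2 carries a hydrogen and that same ring oxygen. C3 is the aldehyde carbon, bonded to a benzene ring that bears chlorine next to the point of attachment, and O7 is its carbonyl oxygen. As drawn, from left to right, this step is a hetero-Diels-Alder reaction of a diene with a heterodienophile. Two bonds form, C2-C3 and C9-O7. C3-O7 drops to a single bond, and C1-C4 rises to a double bond. The path runs through an endo saddle point, with the reacting atoms in a ring of six.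

How high should the climb be? The forecaster reasoned that the methoxy group on C9 would enrich C2 and C9 in electrons (probably mistakenly in the case of C9, as this donor enriches C2 and C4 rather than its own carbon), and that the aldehyde carbon would be electrophilic. It reasoned that this polarisation should ease the step. The forecaster argued that the ring should still give up its special stabilisation and the carbonyl its strong double bond. It judged that a bridged bicycle should add a further cost.

And the balance of the whole step? The forecaster reasoned that the lost ring stabilisation would go unrepaid by the two new single bonds. It argued that three oxygens on C9 should stabilise the product, and that trading a carbon-oxygen pi bond for a carbon-carbon bond should help too. It concluded that the step should release energy overall.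

Any number needs a stated footing, and here the level is ωB97M-V/def2-TZVP//B3LYP-D3(BJ)/def2-SVP in the gas phase, the energies are given in electronic energy and a barrier is counted from the separated molecules, unless something else is named. How high, then, is the saddle point? The calculation arrives at a barrier of 12.2 kcal/mol in electronic energy above the separated molecules at ωB97M-V/def2-TZVP//B3LYP-D3(BJ)/def2-SVP in the gas phase. The blind forecast of 22.0 kcal/mol for the barrier in electronic energy above the separated molecules at ωB97M-V/def2-TZVP//B3LYP-D3(BJ)/def2-SVP in the gas phase came out 9.8 kcal/mol too high.

What do other methods give for the same structures? The barrier in electronic energy above the separated molecules in the gas phase, always with the saddle point and the minima on both sides as optimised at B3LYP-D3(BJ)/def2-SVP, comes to 10.9 kcal/mol at B3LYP-D3(BJ)/def2-SVP, 10.6 kcal/mol at M06-2X/6-31G(d), 13.4 kcal/mol at ωB97X-D/6-311+G(d,p) and 12.2 kcal/mol at ωB97M-V/def2-TZVP. How far does each move from the method that made the geometries? Set against B3LYP-D3(BJ)/def2-SVP, M06-2X/6-31G(d)//B3LYP-D3(BJ)/def2-SVP moves the barrier, counted from the separated molecules, by 0.3 kcal/mol: the two values count as about the same; both barriers are in electronic energy in the gas phase. Set against B3LYP-D3(BJ)/def2-SVP, ωB97X-D/6-311+G(d,p)//B3LYP-D3(BJ)/def2-SVP raises the barrier, counted from the separated molecules, by 2.5 kcal/mol; both barriers are in electronic energy in the gas phase.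

Where does the step lead? The step shows a reaction energy that comes to -0.9 kcal/mol in electronic energy between the minima at the two ends of the path at ωB97M-V/def2-TZVP//B3LYP-D3(BJ)/def2-SVP in the gas phase. The path carries a reaction energy that comes to 7.4 kcal/mol in electronic energy between the minima at the two ends of the path at B3LYP-D3(BJ)/def2-SVP in the gas phase. The two sides have a reaction energy that comes to -6.5 kcal/mol in electronic energy between the separate, relaxed molecules of the two sides at ωB97M-V/def2-TZVP//B3LYP-D3(BJ)/def2-SVP in the gas phase. The blind forecast of -8.0 kcal/mol for the reaction energy in electronic energy between the separate, relaxed molecules of the two sides at ωB97M-V/def2-TZVP//B3LYP-D3(BJ)/def2-SVP in the gas phase came out 1.5 kcal/mol too low, which counts as a hit.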